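Which atoms bond in this step, and how far does its barrier move between two kinds of calculation?

Begin with the groups that sit on the reacting atoms in `[CH:2]#[N+:1][CH2-:8].N#C[C:4]1=[CH:3]CCC1>>N#C[C@:4]12CCC[C@H:3]1[CH2:8][N:1]=[CH:2]2`. As drawn, from left to right, this step is a 1,3-dipolar cycloaddition of a nitrile ylide to an alkene.

In the nitrile ylide `[CH:2]#[N+:1][CH2-:8]`, C2 is a terminal carbon that bears one hydrogen and is triply bonded to N1. N1 carries a formal positive charge. Its other neighbour, C8, is a methylene end with a formal negative charge. The alkene `N#C[C:4]1=[CH:3]CCC1` is a ring of five carbons, and its double bond joins C4 and C3. C4 bears the cyano group, and its remaining neighbour is a ring methylene. C3 bears one hydrogen, and its remaining neighbour is also a ring methylene. The two ends of the double bond therefore differ: one holds a cyano group, the other a hydrogen.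

Now the changes, as the drawing pairs the atoms. Two bonds form. C2-C4 forms between the hydrogen-bearing end of the ylide and the carbon with the cyano group. C8-C3 forms between the methylene end and the carbon with the hydrogen. C4-C3 drops to a single bond.

The product `N#C[C@@:4]12[CH:2]=[N:1][CH2:8][C@@H:3]1CCC2` holds a new five-membered ring made of C2, C4, C3, C8 and N1, fused to the original ring at C4 and C3. C4 now bears the cyano group and C2, and C3 now bears C8 beside its hydrogen. Nitrogen and C2 are joined by a double bond, and the drawing carries no formal charges.

Electronic energies in the gas phase, barriers from the separated molecules; both levels on geometries from B3LYP-D3(BJ)/def2-SVP. From B3LYP/def2-SVP to B3LYP-D3(BJ)/def2-SVP this step's barrier goes from 10.2 kcal/mol to 2.5 kcal/mol: by -7.7 kcal/mol. Over 102 steps of the class, computed alike, that change has a median of -7.1 kcal/mol; its middle eight tenths run from -8.1 kcal/mol to -6.3 kcal/mol: this step lies inside that span. In eight of ten or more of these steps the class's median, added to the barrier at B3LYP/def2-SVP, gave the barrier at B3LYP-D3(BJ)/def2-SVP to within 1.0 kcal/mol: on a next step of the class computed alike allow for that much. Tried on this step: 3.1 kcal/mol expected, 2.5 kcal/mol found at B3LYP-D3(BJ)/def2-SVP: off by 0.6 kcal/mol, inside the allowance.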